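`C=C/[CH:1]=[N+:6](/C)[CH2-:4].C/[CH:3]=[CH:7]/OC(F)(F)F`

Both reactions start from the same alkene, `C/[CH:3]=[CH:7]/OC(F)(F)F`, with a methyl group on C3 and a trifluoromethoxy group on C7. Both dipoles carry a methyl group on N6 and a methylene end at C4, and as drawn N6 holds the positive formal charge and C4 the negative one. The vinyl member runs as `C=C/[CH:1]=[N+:6](/C)[CH2-:4].C/[CH:3]=[CH:7]/OC(F)(F)F>>C=C[C@@H:1]1[N:6](C)[CH2:4][C@@H:3](C)[C@@H:7]1OC(F)(F)F`. Two bonds form, C1-C7 and C4-C3, and a ring of five atoms closes with N6 in it. C1-N6 drops to a single bond, and C7-C3 drops to a single bond. The ethyl member brings the dipole `CC/[CH:1]=[N+:6](/C)[CH2-:4]` to the same alkene, and the same two bonds form.

The one change is the group on C1, vinyl in one dipole and ethyl in the other. That atom gains a bond in the reaction, so the change sits directly on a reacting atom. C4, the other end of the dipole, lies two bonds away from C1, through N6. How high is the barrier in each member? What happens at C1-C7, the new bond at the changed atom, and at C4-C3, the new bond at the other end? What charge does the methylene end carry at the transition state?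

As for the energies, what follows is electronic energy at ωB97M-V/def2-TZVP on geometries from B3LYP-D3(BJ)/def2-SVP in the gas phase, with each barrier counted from the separated molecules, wherever nothing else is named. In the calculation, going from the vinyl member to the ethyl member lowers the barrier in electronic energy above the separated molecules at ωB97M-V/def2-TZVP//B3LYP-D3(BJ)/def2-SVP in the gas phase by 2.1 kcal/mol, from 5.4 kcal/mol to 3.3 kcal/mol. A second comparison belongs beside this one: the barrier in electronic energy above the separated molecules at B3LYP-D3(BJ)/def2-SVP in the gas phase for the ethyl member, -0.7 kcal/mol, is lower than that for the vinyl member, 1.0 kcal/mol.

Now the two transition states. In each, the reacting atoms form a ring of five atoms, and each is endo, with the methyl group as the reference group on the alkene. For the description of these structures, by bond order is meant the Wiberg bond order in the IAO basis, by charge the IAO charge, at B3LYP-D3(BJ)/def2-SVP. On their place along the path, the transition state is early in both members.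

The new bond at the changed atom is C1-C7, and its partner is C4-C3. How do these two stand against each other? At the transition state of the ethyl member, C4-C3 and C1-C7 are about equally far along. And how evenly do the bonds change in each member? The synchronicity at the transition state of the vinyl member, 0.79, is smaller than that at the transition state of the ethyl member, 0.93. Other measures at these structures give one finding: the two members are about the same in the mean share of their change in bond order that the two forming bonds have made, the charge on C1, the charge on C7 and the charge on C3, all at the transition state. On the product side of the step, the reaction energy in electronic energy between the separate, relaxed molecules of the two sides at ωB97M-V/def2-TZVP//B3LYP-D3(BJ)/def2-SVP in the gas phase for the ethyl member, -74.0 kcal/mol, is lower than that for the vinyl member, -69.4 kcal/mol.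

One reacting atom remains, the methylene end C4, drawn with the negative formal charge. The charge on C4 at the transition state of the ethyl member, -0.30 e, is more negative than that at the transition state of the vinyl member, -0.24 e. Does the charge on C4 at the transition state go along with the barrier in this pair?

In this pair the lower barrier in electronic energy above the separated molecules at ωB97M-V/def2-TZVP//B3LYP-D3(BJ)/def2-SVP in the gas phase goes with the more negative charge on C4 at the transition state.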